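Study notes, one step, groups on the reacting atoms to begin with. In `CC(=O)[CH:4]=[N+:2]=[N-:7]` the carbon C4 carries one hydrogen and a carbonyl group with a methyl group on it, and C4 is bonded to N2, with N7 at the end of the chain. N2 has the formal plus charge and N7 the formal minus charge. In `C[C:1]#[C:9]C1CCC1` the triple bond C9-C1 has a cyclobutane ring on C9 and a methyl group on C1.

The whole step as drawn: `CC(=O)[CH:4]=[N+:2]=[N-:7].C[C:1]#[C:9]C1CCC1>>CC(=O)[C@@H:4]1[N:2]=[N:7][C:1](C)=[C:9]1C1CCC1`. Two bonds form, C4-C9 and N7-C1, and the product has a ring of five atoms: C4, N2, N7, C1 and C9. C4-N2 is double on the left and single on the right, and C9-C1 is triple on the left and double on the right.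

The step drawn here, read from left to right, is a 1,3-dipolar cycloaddition of a diazo compound to an alkyne.

The saddle point and the minima on both sides were optimised at B3LYP-D3(BJ)/def2-SVP, and every other level here is a single point on those geometries. At the saddle point the reacting atoms form a ring of five atoms, and the carbonyl group on C4 is s-trans. How high is the barrier at the level of the geometry? How far does the number differ at the other levels, and what about the reaction energy?

The level is B3LYP-D3(BJ)/def2-SVP in the gas phase, the energies are given in electronic energy and a barrier is counted from the separated molecules, unless something else is named. For the climb from the two molecules, the calculation gives a 14.6 kcal/mol barrier in electronic energy above the separated molecules at B3LYP-D3(BJ)/def2-SVP in the gas phase. The product side comes out with a -46.8 kcal/mol reaction energy in electronic energy between the separate, relaxed molecules of the two sides at B3LYP-D3(BJ)/def2-SVP in the gas phase.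

Now the single points, starting with M06-2X/6-31G(d). The climb here comes out as a 16.9 kcal/mol barrier in electronic energy above the separated molecules at M06-2X/6-31G(d)//B3LYP-D3(BJ)/def2-SVP in the gas phase. For the product side I note a -51.7 kcal/mol reaction energy in electronic energy between the separate, relaxed molecules of the two sides at M06-2X/6-31G(d)//B3LYP-D3(BJ)/def2-SVP in the gas phase. With B3LYP-D3(BJ)/def2-SVP as the reference, M06-2X/6-31G(d)//B3LYP-D3(BJ)/def2-SVP gives a barrier, counted from the separated molecules, that is 2.3 kcal/mol higher, in electronic energy in the gas phase.

The next single point keeps that functional and changes the basis set. Its climb is an 18.5 kcal/mol barrier in electronic energy above the separated molecules at M06-2X/6-311+G(d,p)//B3LYP-D3(BJ)/def2-SVP in the gas phase. The two sides of the step stand apart by a -46.8 kcal/mol reaction energy in electronic energy between the separate, relaxed molecules of the two sides at M06-2X/6-311+G(d,p)//B3LYP-D3(BJ)/def2-SVP in the gas phase. With B3LYP-D3(BJ)/def2-SVP as the reference, M06-2X/6-311+G(d,p)//B3LYP-D3(BJ)/def2-SVP gives a barrier, counted from the separated molecules, that is 3.9 kcal/mol higher, in electronic energy in the gas phase.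

The last two single points differ in functional and in basis set. For the saddle point I write down a 17.9 kcal/mol barrier in electronic energy above the separated molecules at ωB97X-D/def2-SVP//B3LYP-D3(BJ)/def2-SVP in the gas phase. On the product side stands a -53.8 kcal/mol reaction energy in electronic energy between the separate, relaxed molecules of the two sides at ωB97X-D/def2-SVP//B3LYP-D3(BJ)/def2-SVP in the gas phase. With B3LYP-D3(BJ)/def2-SVP as the reference, ωB97X-D/def2-SVP//B3LYP-D3(BJ)/def2-SVP gives a barrier, counted from the separated molecules, that is 3.3 kcal/mol higher, in electronic energy in the gas phase.

That leaves ωB97M-V/def2-TZVP. The saddle point now sits at an 18.9 kcal/mol barrier in electronic energy above the separated molecules at ωB97M-V/def2-TZVP//B3LYP-D3(BJ)/def2-SVP in the gas phase. The product side gets a -49.4 kcal/mol reaction energy in electronic energy between the separate, relaxed molecules of the two sides at ωB97M-V/def2-TZVP//B3LYP-D3(BJ)/def2-SVP in the gas phase. With B3LYP-D3(BJ)/def2-SVP as the reference, ωB97M-V/def2-TZVP//B3LYP-D3(BJ)/def2-SVP gives a barrier, counted from the separated molecules, that is 4.3 kcal/mol higher, in electronic energy in the gas phase.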